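In `CC(C)/[CH:1]=[S+:8]/[O-:4].C[C:5]#[C:7]c1ccoc1>>CC(C)[C@H:1]1[S:8][O:4][C:7](c2ccoc2)=[C:5]1C` I have to make two bonds, C1-C5 and O4-C7. No bond breaks outright. C1-S8 drops to a single bond. C5-C7 is drawn triple on the left and double on the right. S8-O4 is drawn single on both sides.

The step drawn here, read from left to right, is a 1,3-dipolar cycloaddition of a sulfine (a thiocarbonyl oxide) to an alkyne.

I take the partners one at a time. In `CC(C)/[CH:1]=[S+:8]/[O-:4]`, C1 carries an isopropyl group and one hydrogen. C1 is doubly bonded to S8. S8 carries the formal plus charge and O4 the formal minus charge. So C1, S8 and O4 form a chain with S8 in the middle, and C1 and O4 are its two ends. In `C[C:5]#[C:7]c1ccoc1`, C5 carries a methyl group and C7 carries a furan ring. C5 and C7 are the two alkyne carbons.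

I join the ends of the chain to the alkyne carbons, C1 to C5 and O4 to C7. That closes a ring. In `C[C:5]1=[C:7](c2ccoc2)[O:4][S:8][C@@H:1]1C(C)C` the ring holds five atoms: C1, S8, O4, C7 and C5. The isopropyl group stays on C1, the methyl group stays on C5, and the furan ring stays on C7. S8 and O4 carry no formal charge there. C5 and C7 share the double bond of the ring.

The drawing gives me the atoms and the bonds. For the energies I need the calculation, so I fix the terms now. Unless something else is named, an energy here is an electronic energy at B3LYP-D3(BJ)/def2-SVP in the gas phase, and a barrier is counted from the complex of the two partners. The bond orders are of Wiberg's kind, in the IAO basis.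

I watch C1-C5 and O4-C7 along the path. 24% into the stretch of the path in which the bonds change, the electronic energy at B3LYP-D3(BJ)/def2-SVP in the gas phase stands at 19.5 kcal/mol above the complex of the two partners; C1-C5 is 2.38 Å long (bond order 0.19), O4-C7 is 2.37 Å long (0.14).

Where does the transition state lie? The transition state comes at 37% of the stretch of the path in which the bonds change. Judged by how far the bond changes have come, the transition state is early.

How high is the transition state? The climb comes out as a barrier of 21.4 kcal/mol in electronic energy above the complex of the two partners at B3LYP-D3(BJ)/def2-SVP in the gas phase. Beside it stands a barrier of 28.2 kcal/mol in electronic energy above the complex of the two partners at ωB97M-V/def2-TZVP//B3LYP-D3(BJ)/def2-SVP in the gas phase.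

Do the two new bonds change together or one after the other? C1-C5 is half changed at 47% of the stretch of the path in which the bonds change, and O4-C7 is half changed at 58% of that stretch.

How many stages does the path have? The path runs in one stage.

I turn to C1-C5 and O4-C7 once more. 97% into the stretch of the path in which the bonds change, the electronic energy at B3LYP-D3(BJ)/def2-SVP in the gas phase stands at 30.3 kcal/mol below the complex of the two partners; C1-C5 is 1.59 Å long (bond order 0.97), O4-C7 is 1.46 Å long (0.96). The point at 97% of that stretch is not the path's end: its energy stands 24.7 kcal/mol above the minimum at the product end of the path. The step has a reaction energy of -55.0 kcal/mol in electronic energy between the minima at the two ends of the path at B3LYP-D3(BJ)/def2-SVP in the gas phase. A basis as small as def2-SVP describes oxidised sulfur poorly. With the geometries unchanged, a better level, ωB97M-V/def2-TZVP, gives this step a reaction energy of -47.0 kcal/mol.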